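What sits on the reacting atoms? The drawing has to answer that: `C/[CH:9]=[CH:8]/[CH:2]=[CH2:3].CN(C)C(=O)C[CH:5]=[O:6]>>CN(C)C(=O)C[C@@H:5]1[CH2:3][CH:2]=[CH:8][C@H:9](C)[O:6]1`. C9 carries a methyl group, and C3 is a bare methylene end of the diene. C5 is the aldehyde carbon, and it bears a methylene attached to the dimethylamide group. O6 is the aldehyde oxygen. The step drawn here, read from left to right, is a hetero-Diels-Alder reaction of a diene with a heterodienophile.

Which bonds must change? C3-C5 and C9-O6 form, C5-O6 drops to a single bond, C2-C8 rises to a double bond, and C3-C2 and C8-C9 drop to single bonds, so a six-membered ring closes.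

What should the climb cost? The forecaster judged the aldehyde to be a sluggish partner for the diene because it lacked a strong activating group. It reasoned that the carbonyl pi bond was polarized rather than electron-poor, and it thought the diene only mildly electron-rich. What should the reaction release? The forecaster reasoned that one carbon-oxygen pi bond and one carbon-carbon pi bond would give way to a carbon-carbon sigma bond and a carbon-oxygen sigma bond. It expected a favourable trade that would pay less than an all-carbon cycloaddition because a strong carbon-oxygen double bond would be lost.

A barrier needs a definition before it means anything. What follows is electronic energy at ωB97M-V/def2-TZVP on geometries from B3LYP-D3(BJ)/def2-SVP in the gas phase, with each barrier counted from the separated molecules, wherever nothing else is named. The transition state is endo, and its reacting atoms form a ring of six atoms. How high does it stand? The calculation finds a barrier of 21.5 kcal/mol in electronic energy above the separated molecules at ωB97M-V/def2-TZVP//B3LYP-D3(BJ)/def2-SVP in the gas phase. The blind forecast of 28.0 kcal/mol for the barrier in electronic energy above the separated molecules at ωB97M-V/def2-TZVP//B3LYP-D3(BJ)/def2-SVP in the gas phase was 6.5 kcal/mol too high.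

What changes once the nuclei are allowed to vibrate? Zero-point motion brings a barrier of 23.6 kcal/mol in electronic energy with zero-point energy above the separated molecules at ωB97M-V/def2-TZVP//B3LYP-D3(BJ)/def2-SVP in the gas phase. As an enthalpy, the climb comes out as a barrier of 22.6 kcal/mol in enthalpy above the separated molecules at ωB97M-V/def2-TZVP//B3LYP-D3(BJ)/def2-SVP in the gas phase. The free energy of activation is the free-energy difference between the transition state and the reactants, the quantity that enters the rate constant. With harmonic modes, the step has a barrier of 36.9 kcal/mol in free energy (harmonic, 1 atm) above the separated molecules at ωB97M-V/def2-TZVP//B3LYP-D3(BJ)/def2-SVP in the gas phase. What do the low modes do to that? Treated after Grimme, they bring a barrier of 37.7 kcal/mol in free energy (low modes after Grimme, 1 atm) above the separated molecules at ωB97M-V/def2-TZVP//B3LYP-D3(BJ)/def2-SVP in the gas phase. And the standard state? Harmonic modes at the new state give a barrier of 35.0 kcal/mol in free energy (harmonic, 1 M) above the separated molecules at ωB97M-V/def2-TZVP//B3LYP-D3(BJ)/def2-SVP in the gas phase. Low modes after Grimme at that state give a barrier of 35.8 kcal/mol in free energy (low modes after Grimme, 1 M) above the separated molecules at ωB97M-V/def2-TZVP//B3LYP-D3(BJ)/def2-SVP in the gas phase.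

How far does the figure depend on the method? Level after level on the same structures (the saddle point and the minima on both sides, from B3LYP-D3(BJ)/def2-SVP), the barrier in electronic energy above the separated molecules in the gas phase reads 16.4 kcal/mol at B3LYP-D3(BJ)/def2-SVP, 20.4 kcal/mol at B3LYP-D3(BJ)/def2-TZVP, 17.2 kcal/mol at PBE0-D3(BJ)/def2-TZVP, 22.8 kcal/mol at ωB97X-D/def2-TZVP and 21.5 kcal/mol at ωB97M-V/def2-TZVP. Taken against the geometry's own level, from B3LYP-D3(BJ)/def2-SVP to B3LYP-D3(BJ)/def2-TZVP//B3LYP-D3(BJ)/def2-SVP the barrier, counted from the separated molecules, rises by 4.0 kcal/mol; both barriers are in electronic energy in the gas phase. Next, from B3LYP-D3(BJ)/def2-SVP to PBE0-D3(BJ)/def2-TZVP//B3LYP-D3(BJ)/def2-SVP the barrier, counted from the separated molecules, moves by 0.8 kcal/mol: the two values count as about the same; both barriers are in electronic energy in the gas phase. And from B3LYP-D3(BJ)/def2-SVP to ωB97X-D/def2-TZVP//B3LYP-D3(BJ)/def2-SVP the barrier, counted from the separated molecules, rises by 6.4 kcal/mol; both barriers are in electronic energy in the gas phase.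

Where does the step lead? The two ends of the path show a reaction energy that comes to -19.5 kcal/mol in electronic energy between the minima at the two ends of the path at B3LYP-D3(BJ)/def2-SVP in the gas phase. The same ends show a reaction energy that comes to -22.4 kcal/mol in electronic energy between the minima at the two ends of the path at ωB97M-V/def2-TZVP//B3LYP-D3(BJ)/def2-SVP in the gas phase. The separate molecules show a reaction energy that comes to -29.8 kcal/mol in electronic energy between the separate, relaxed molecules of the two sides at ωB97M-V/def2-TZVP//B3LYP-D3(BJ)/def2-SVP in the gas phase. The blind forecast of -18.0 kcal/mol for the reaction energy in electronic energy between the separate, relaxed molecules of the two sides at ωB97M-V/def2-TZVP//B3LYP-D3(BJ)/def2-SVP in the gas phase was 11.8 kcal/mol too high.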